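`CON=C1CCC([CH2:2][N:7]2[C@@H:1]([CH3:6])[CH2:8][N:9](c3nc(=O)c4cc(C(F)(F)F)cc([N+](=O)[O-])c4s3)[C@H:3]([CH3:5])[CH2:4]2)CC1`

I see a cyclohexane, a piperazine and a fused ring system, strung together in a line. The cyclohexane carries a methoxy oxime at one end. At its other end a methylene, C2, ties it to N7 of the piperazine. N9 of the piperazine holds the fused system, where a benzene shares an edge with a ring of sulfur and nitrogen that bears a carbonyl group. A trifluoromethyl and a nitro group sit on that benzene. `CON=C1CCC([CH2:2][N:7]2[C@@H:1]([CH3:6])[CH2:8][N:9](c3nc(=O)c4cc(C(F)(F)F)cc([N+](=O)[O-])c4s3)[C@H:3]([CH3:5])[CH2:4]2)CC1`

Behind both geometries and energies stands a neural network potential, OrbMol v2.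

I follow the piperazine around: C4-C3-N9-C8-C1-N7. Methyl C5 sits on C3, beside N9. Methyl C6 sits on C1, beside N7. N7 carries the methylene arm, and N9 carries the fused system.

The motion is a piperazine ring moving out of its chair.

I put my questions down. Which way do the methyl groups and C2 point in the chair? What form does the ring reach at the far end of the step? How deep does the pucker go? Does N7 stay pyramidal? Does N9 stay planar? How tall is the barrier, and which end sits lower? Does the ring get as far as the other chair?

I take the shape first. In the chair, C5 on C3 is axial, C6 on C1 is axial and C2 on N7 is axial. A chair with an axial group need not be the lower of the ring's two chairs. A chair lies at the start and a boat-like form at the end. The ring's puckering amplitude moves from 0.52 Å through 0.54 Å at the top of the barrier to 0.73 Å.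

The potential aims to copy ωB97M-V in def2-TZVPD.

I turn to the nitrogens. At the top of the barrier the total of the bond angles around N7 comes to 343°; it is about 340° in the chair and about 335° in the boat-like form. The total of the bond angles around N9 moves from about 360° through 360° at the top of the barrier to about 360°.

Now the energies.

The zero is the first minimum, with gas-phase electronic energy, except where stated.

The step takes a climb of 8.5 kcal/mol in electronic energy to the saddle point.

One starting conformer lies behind the barrier.

I then write down 9.2 kcal/mol as the free energy of activation at 298 K (low modes treated after Grimme). The end minus the start is -0.6 kcal/mol in electronic energy, too little to call one the lower. The free energy of the step at 298 K comes to 0.6 kcal/mol.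

The other chair lies beyond this step and was not calculated.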